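`CCC/C(C)=[C:2]1/[CH2:3][C:1](=O)[O:4]1`

A methyl and a propyl group sit on the alkylidene carbon that is double-bonded to C2, and a methylene group, C3, stands next to C2 in the ring of the reaction `CCC/C(C)=[C:2]1/[CH2:3][C:1](=O)[O:4]1>>CCCC(C)=[C:2]=[O:4].O=[C:1]=[CH2:3]`. As drawn, from left to right, this step is a [2+2] cycloreversion of a 4-alkylidene beta-lactone to two ketenes.

The reactant `CCC/C(C)=[C:2]1/[CH2:3][C:1](=O)[O:4]1` has a four-membered ring made up of C1, C3, C2 and O4. C1 is a carbonyl carbon: it bears an exocyclic oxygen and is bonded to C3 and to the ring oxygen O4, and these atoms form the ester group of the lactone. C2 carries no hydrogen: it is bonded to O4 and to C3 in the ring, and its third neighbour is the alkylidene carbon, joined by the exocyclic double bond. C3 carries two hydrogens and links C2 to C1. O4 bridges the carbonyl carbon C1 and the alkene carbon C2, and it bears no other group.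

Two ring bonds that share no atom are cut: C3-C2 breaks and C1-O4 breaks. The two remaining ring bonds are drawn single in the reactant. C3-C1 rises to a double bond, and O4-C2 rises to a double bond. The ring is gone, and two open molecules stand in its place. In `CCCC(C)=[C:2]=[O:4]`, C2 now bears two double bonds, one to O4 and one to the carbon with the methyl and propyl groups. In `[CH2:3]=[C:1]=O`, C1 likewise bears two double bonds, one to its oxygen and one to C3, which ends the molecule as a methylene group.

Barriers from the reactant at its lowest located minimum, in electronic energy, in the gas phase, on geometries optimised at B3LYP-D3(BJ)/def2-SVP. This step's barrier reads 54.1 kcal/mol at M06-2X/def2-TZVP and 54.8 kcal/mol at ωB97M-V/def2-TZVP, a move by +0.7 kcal/mol. In its class, 55 steps computed alike, the same change comes to +0.5 kcal/mol in the median and to between +0.1 kcal/mol and +1.0 kcal/mol in eight of ten: this step lies inside that span. A small median move, +0.5 kcal/mol: what counts on a next step of this class computed alike is the allowance, 0.5 kcal/mol around the barrier at M06-2X/def2-TZVP with the median added: it held in eight of ten or more of these steps. For this step too the sum came within the allowance: 54.6 kcal/mol, 0.2 kcal/mol from its barrier at ωB97M-V/def2-TZVP; without the median added the miss is 0.7 kcal/mol; this step is itself among the 55 steps counted.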